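The starting structure is `C[C@H:7]1[C:2](=[O:9])[CH2:5][CH:1]=[C:6]1C(F)(F)F`, a ring of five atoms. Its carbonyl carbon C2, double-bonded to O9, has two ring neighbours: C7, a stereocentre carrying a methyl group and a hydrogen, and C5, a methylene carbon. C7 is bonded to C6, which carries the trifluoromethyl group. C6 is joined by the ring's double bond to C1, a carbon with one hydrogen, and C1 is bonded to C5. The trifluoromethyl group thus stands next to C7 and two bonds away from the carbonyl carbon.

What must happen to this ring? C7-C2 breaks and C5-C2 breaks, and C2 leaves with O9 as carbon monoxide, `[C-]#[O+]`. C7-C6 rises to a double bond, C1-C5 rises to a double bond, C2-O9 rises to a triple bond, and C6-C1 drops to a single bond. The ring is gone from the product: an open diene remains, with the chain running C7, C6, C1, C5, the methyl group on C7 and a methylene end at C5.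

Where, then, is the fork? Both paths start from the same reactant and change the same bonds, and they go by different names. The E-alkene path ends in `[CH2:5]=[CH:1]/[C:6](=[CH:7]\C)C(F)(F)F`, and the Z-alkene path ends in `[CH2:5]=[CH:1]/[C:6](=[CH:7]/C)C(F)(F)F`. The two dienes differ in the arrangement around C7-C6 and in nothing else. Three questions are open. How far have the breaking bonds come at each transition state? How high is each barrier? What energy lies between the reactant and each pair of products?

Take the breaking bonds C7-C2 and C5-C2 on both paths. The bond orders are of Wiberg's kind, in the IAO basis, at B3LYP-D3(BJ)/def2-SVP, and the two paths are about the same in the mean share of their change in bond order that the two breaking bonds have made, the share of its change in bond order that C7-C2 has made, the share of its change in bond order that C5-C2 has made and the synchronicity, all at the transition state.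

Now the barriers, both counted from the one reactant. The level is ωB97M-V/def2-TZVP//B3LYP-D3(BJ)/def2-SVP in the gas phase and the energies are given in electronic energy, unless something else is named; a barrier is counted from the reactant at its lowest located minimum. For the two transition states, going from the Z-alkene path to the E-alkene path raises the barrier in electronic energy above the reactant at its lowest located minimum at ωB97M-V/def2-TZVP//B3LYP-D3(BJ)/def2-SVP in the gas phase by 4.0 kcal/mol, from 54.5 kcal/mol to 58.5 kcal/mol.

Which path comes out ahead? Of the two, the Z-alkene path is favoured over the E-alkene path, of the paths computed.

Next, the product sides, each made of its diene and carbon monoxide: what energy separates them from the ring? The reaction energy in electronic energy between the separate, relaxed molecules of the two sides at ωB97M-V/def2-TZVP//B3LYP-D3(BJ)/def2-SVP in the gas phase on the Z-alkene path, 27.6 kcal/mol, is higher than that on the E-alkene path, 25.4 kcal/mol.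

And the barriers with the method that gave the geometries? For these two transition states, the barrier in electronic energy above the reactant at its lowest located minimum at B3LYP-D3(BJ)/def2-SVP in the gas phase on the E-alkene path, 56.2 kcal/mol, is higher than that on the Z-alkene path, 52.1 kcal/mol.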